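Study notes, furan step. Start with what is drawn: `C(=O)(c1ccccc1)/[CH:4]=[CH:7]/c1ccnn(c1=O)Cc1ccccc1.[cH:9]1[cH:6]o[cH:8][cH:3]1>>[C@@H:6]12O[C@@H:8]([C@H:4]([C@@H:7]1c1ccnn(Cc3ccccc3)c1=O)C(c1ccccc1)=O)[CH:3]=[CH:9]2`.

On the left, C4 and C7 are the alkene carbons of the substrate. C4 bears the benzoyl group and C7 bears the pyridazinone ring, which has a benzyl group on nitrogen. In the furan, the oxygen is bonded to C6 and C8, and C9 and C3 complete the ring. On the right, C7-C6 and C4-C8 are new bonds, and the oxygen bridges C6 and C8. C4-C7 drops to a single bond, as do C6-C9 and C3-C8, and C9-C3 turns into a double bond.

This is a Diels-Alder reaction.

The forecaster saw the structures, the changing bonds, the method and what was asked, and no number. The forecaster reasoned that the furan would be a poor diene because the step would cost it the stabilization of its ring. It argued that the benzoyl group should make C7 electrophilic, while the ring on C7 should pull the other way. It judged the aryl ketone to be the stronger acceptor, so the furan carbon C6 should attack C7. The forecaster expected C7-C6 to be clearly more advanced than C4-C8 in one concerted event. It thought the group on C7 would temper that asymmetry somewhat. On the energy, the forecaster reasoned that activation of the alkene from both ends would bring the barrier down. It also expected contact between the furan and the large aryl groups to help, while substitution on both alkene carbons would raise the barrier a little.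

Now for the calculation.

Both energies and geometries were obtained with a neural network potential named OrbMol v2. The potential approximates ωB97M-V/def2-TZVPD. A small network trained on similar steps at the potential's target DFT level corrected both geometries and energies.

The measure is gas-phase electronic energy, from the separate molecules.

The overall step has an energy of reaction of -9.4 kcal/mol, between the separated, relaxed molecules of the two sides. Now the height. The computation finds an activation barrier of 18.1 kcal/mol. The blind guess of 15.0 kcal/mol for the barrier proved 3.1 kcal/mol too low. The barrier belongs to a single starting conformer.

Next, the bonds one by one, in the picture at the transition state.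

Charges and Wiberg bond orders are from GFN2-xTB.

Across the alkene carbons sits C4-C7 with a bond order of 1.37 in the transition structure. The furan's ring carbons carry C6-C9 with a bond order of 1.29, C9-C3 with a bond order of 1.56 and C3-C8 with a bond order of 1.29. Between the two molecules stand C7-C6 with a bond order of 0.36 and C4-C8 with a bond order of 0.36.

Distances now. As a yardstick for the new bonds, take a C7-C6 distance of 1.57 Å at the end of the path and a C4-C8 distance of 1.57 Å at the product end of the path. Next comes a C7-C6 distance of 2.09 Å at the saddle point. The forecast of 2.07 Å for C7-C6 was 0.02 Å too short. The partner bond shows a C4-C8 length of 2.11 Å at the saddle point. The forecast of 2.42 Å for C4-C8 turned out 0.31 Å too long. The carbonyl group on the alkene lies away from the diene (exo), and the other approach is not told here.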